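`CC[N-:6]/[N+:7](C)=[N:4]/C.FC[C:1]#[CH:2]>>CC[N:6]1[N:7](C)[N:4](C)[CH:2]=[C:1]1CF`

`CC(=O)[N-:6]/[N+:7](C)=[N:4]/C.FC[C:1]#[CH:2]>>CC(=O)[N:6]1[N:7](C)[N:4](C)[CH:2]=[C:1]1CF`

The pair shown is made of two reactions of a single class: from left to right as drawn, a 1,3-dipolar cycloaddition of an azimine to an alkyne each time.

The ethyl member and the acetyl member share one alkyne, a terminal alkyne whose C1 carries a fluoromethyl group and whose C2 carries hydrogen, and they share an azimine chain of N6, N7 and N4, with a methyl group on N7 and another on N4. On the left-hand side of each reaction stand two separate molecules: the azimine, with a formal negative charge on N6, a formal positive charge on N7 and a double bond N4-N7, and the alkyne, with its triple bond C1-C2. On the right-hand side stands one molecule, a five-membered ring of N6, N7, N4, C2 and C1 that carries no formal charge. The right-hand side has two bonds that the left-hand side lacks, N4-C2 and N6-C1. No link between atoms is gone: N4-N7 drops to a single bond, and C1-C2 is drawn as a double bond in place of a triple bond. The one changed group stands on N6, an ethyl group in the ethyl member and an acetyl group, attached through its carbonyl carbon, in the acetyl member. N6 is itself an atom whose bonds change, so the group sits on such an atom on both sides: on the charged end of the chain at the left, and on the ring nitrogen bonded to C1 at the right.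

Both reaction energies are defined alike: the difference between the separate, relaxed molecules of the two sides, with the left-hand side subtracted; the four reaction energies are computed at B3LYP-D3(BJ)/def2-SVP for the gas phase; the same structures, optimised at B3LYP-D3(BJ)/def2-SVP, are used for both kinds of energy, and the harmonic frequencies come from that level; a difference of 1.0 kcal/mol or less is too close to call; above that, the lower reaction energy is the more negative or less positive one; the conditions behind a free energy are an ideal gas at 1 atm for each molecule, and 298.15 K; two molecules end as one in both reactions: translation and rotation are given up for vibration, a loss of entropy that the free energy counts and the electronic energy does not.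

In electronic energy the ethyl member shows a reaction energy of -58.7 kcal/mol, the acetyl member one of -69.9 kcal/mol; the two differ by 11.2 kcal/mol, with the acetyl member the lower.

Taken in free energy, the reaction energy is -41.1 kcal/mol in the ethyl member's case and -51.7 kcal/mol in the acetyl member's; the acetyl member's reaction energy is the lower of the two, by 10.6 kcal/mol.

The difference, the acetyl member's reaction energy less the ethyl member's, is what a formal exchange would cost or give: the acetyl member's reaction forwards together with the ethyl member's backwards.

The step from electronic energy to free energy changes the reaction energy of the ethyl member by +17.6 kcal/mol and that of the acetyl member by +18.2 kcal/mol; the difference between the two changes by 0.6 kcal/mol, from -11.2 kcal/mol to -10.6 kcal/mol.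

Within the class (570 counted pairs from 377 reactions), the median sizes are 17.1 kcal/mol for the shift of a reaction energy and 0.7 kcal/mol for the change of a difference; in eight pairs out of ten the change stays at 1.3 kcal/mol or less; a lower member can be named in electronic energy in 447 pairs: in free energy the same member is lower in 418, the other in 1, and the call is too close in 28; this pair was itself counted.

If the pair is a new one of this class, the difference in electronic energy is kept as the estimate in free energy, with 1.3 kcal/mol either way covering eight cases out of ten; of the 447 ranked pairs the ranking survives in 418; the 0.7 kcal/mol of a difference compares with 17.1 kcal/mol for a reaction energy on its own: at least double; agreement between the two settings is counted; the accuracy of the harmonic treatment is a separate matter.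

Held against that rule, this pair's difference changes by 0.6 kcal/mol, within the rule's 1.3 kcal/mol; the acetyl member stays the lower member, in electronic energy and in free energy.

How often such an estimate holds was counted on some computed cases of the class; for further cases it may hold less often.

On the same geometries the more reliable ωB97M-V/def2-TZVP gives electronic reaction energies of -57.3 kcal/mol for the ethyl member and -67.3 kcal/mol for the acetyl member.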